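Structures before numbers. As drawn: `[CH:7]#[N+:4][CH2-:1].c1ccc(C[C:3]#[CH:2])nc1>>c1ccc(C[C:3]2=[CH:2][CH2:1][N:4]=[CH:7]2)nc1`. On the left-hand molecule, N4 carries the positive formal charge and sits between two carbons. C7 is joined to it by a triple bond and bears one hydrogen. C1 is the methylene end and carries the negative formal charge. On the other molecule, C2 is the terminal carbon of the triple bond and bears one hydrogen, and C3 bears a methylene group that links it to a pyridine ring, at the ring carbon next to the ring nitrogen.

Reading across the arrow, two bonds form: C7-C3 and C1-C2. C3-C2 and C7-N4 are each drawn triple on the left and double on the right. The drawn product has a five-membered ring holding one nitrogen, and C3 keeps its methylene link to the pyridine ring. The step drawn here, read from left to right, is a 1,3-dipolar cycloaddition of a nitrile ylide to an alkyne.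

The saddle point and the minima on both sides were optimised at B3LYP-D3(BJ)/def2-SVP, and every other level in these notes is a single point on those structures. Open questions: how high does the saddle point lie, how much energy separates the two sides, and how far do these numbers differ from level to level?

The level is B3LYP-D3(BJ)/def2-SVP in the gas phase, the energies are given in electronic energy and a barrier is counted from the separated molecules, unless something else is named. The calculation assigns the step a barrier of 6.1 kcal/mol in electronic energy above the separated molecules at B3LYP-D3(BJ)/def2-SVP in the gas phase. Across the whole step there is a reaction energy of -92.5 kcal/mol in electronic energy between the separate, relaxed molecules of the two sides at B3LYP-D3(BJ)/def2-SVP in the gas phase.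

The next level differs from the geometry's own in its basis set alone. What does the barrier come to there? On those geometries the calculation gives a barrier of 4.5 kcal/mol in electronic energy above the separated molecules at B3LYP-D3(BJ)/6-31G(d)//B3LYP-D3(BJ)/def2-SVP in the gas phase. For the two sides of the reaction, the same structures give a reaction energy of -96.4 kcal/mol in electronic energy between the separate, relaxed molecules of the two sides at B3LYP-D3(BJ)/6-31G(d)//B3LYP-D3(BJ)/def2-SVP in the gas phase. And against the geometry's own level? With B3LYP-D3(BJ)/def2-SVP as the reference, B3LYP-D3(BJ)/6-31G(d)//B3LYP-D3(BJ)/def2-SVP gives a barrier, counted from the separated molecules, that is 1.6 kcal/mol lower, in electronic energy in the gas phase.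

The two remaining levels change functional and basis set at once, so on to each in turn. The first of them has a barrier of 7.6 kcal/mol in electronic energy above the separated molecules at M06-2X/6-311+G(d,p)//B3LYP-D3(BJ)/def2-SVP in the gas phase. Its counterpart for the two sides is a reaction energy of -92.2 kcal/mol in electronic energy between the separate, relaxed molecules of the two sides at M06-2X/6-311+G(d,p)//B3LYP-D3(BJ)/def2-SVP in the gas phase. What is the shift? With B3LYP-D3(BJ)/def2-SVP as the reference, M06-2X/6-311+G(d,p)//B3LYP-D3(BJ)/def2-SVP gives a barrier, counted from the separated molecules, that is 1.5 kcal/mol higher, in electronic energy in the gas phase.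

Last level in these notes. Here the saddle point stands at a barrier of 8.4 kcal/mol in electronic energy above the separated molecules at ωB97M-V/def2-TZVP//B3LYP-D3(BJ)/def2-SVP in the gas phase. The two sides come out with a reaction energy of -94.8 kcal/mol in electronic energy between the separate, relaxed molecules of the two sides at ωB97M-V/def2-TZVP//B3LYP-D3(BJ)/def2-SVP in the gas phase. And the shift for this one? With B3LYP-D3(BJ)/def2-SVP as the reference, ωB97M-V/def2-TZVP//B3LYP-D3(BJ)/def2-SVP gives a barrier, counted from the separated molecules, that is 2.3 kcal/mol higher, in electronic energy in the gas phase.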